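`C[N-:5][N+:7]#[C:3]C(F)(F)F.N#C/[CH:2]=[CH:1]\C#N`

A methyl group on N5, a trifluoromethyl group on C3 and a cyano group on each of C1 and C2: those are the groups at the reacting atoms in `C[N-:5][N+:7]#[C:3]C(F)(F)F.N#C/[CH:2]=[CH:1]\C#N>>C[N:5]1[N:7]=[C:3](C(F)(F)F)[C@@H:2](C#N)[C@H:1]1C#N`. The step drawn here, read from left to right, is a 1,3-dipolar cycloaddition of a nitrile imine to an alkene.

The nitrile imine, `C[N-:5][N+:7]#[C:3]C(F)(F)F`, is a short open chain: the methyl carbon, N5, N7, C3 and the trifluoromethyl carbon, in that order. As drawn, N5 has the formal negative charge and two bonds, one to the methyl carbon and one to N7. N7 has the formal positive charge and a triple bond to C3. C3 carries no hydrogen, and its remaining bond goes to the trifluoromethyl carbon. The two formal charges sit on neighbouring nitrogens, and the molecule is neutral overall.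

The alkene, `N#C/[CH:2]=[CH:1]\C#N`, has C1 and C2 joined by a double bond. Each of these carbons carries one hydrogen and one cyano group, and the drawing puts the two cyano groups cis across the double bond. Both alkene carbons bear the same substituents, so the labels tell the two ends apart: C2 is the end that meets C3, and C1 is the end that meets N5.

Two bonds form: C3-C2 and N5-C1. C2-C1 drops to a single bond. The new bonds close a five-membered ring of N5, N7, C3, C2 and C1 in `C[N:5]1[N:7]=[C:3](C(F)(F)F)[C@@H:2](C#N)[C@H:1]1C#N`. The ring has one double bond, between N7 and C3, and the formal charges are gone. C1 and C2 are stereocentres as drawn.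

Counted from the complex of the two partners: electronic energies, gas phase, geometries from B3LYP-D3(BJ)/def2-SVP throughout. At B3LYP-D3(BJ)/def2-SVP the saddle point lies 2.8 kcal/mol below the separated molecules and above the complex to which they first bind, 8.5 kcal/mol below them: the barriers here count from that complex. One caution: in a basis of this size each partner borrows the other's basis functions once the two are close, which lowers the complex and the transition state by a few kcal/mol against the separated molecules (basis-set superposition). +3.0 kcal/mol: by so much this step's barrier moves from B3LYP-D3(BJ)/def2-SVP, 5.7 kcal/mol, to ωB97M-V/def2-TZVP, 8.7 kcal/mol. Eight of ten of the 285 steps of its class computed alike show a move between +0.5 kcal/mol and +3.1 kcal/mol, with a median of +1.8 kcal/mol: this step lies inside that span. A next step of this class computed alike: its barrier at B3LYP-D3(BJ)/def2-SVP plus the class's median, give or take 1.3 kcal/mol, is what to expect at ωB97M-V/def2-TZVP: it held in eight of ten or more of these steps. This step's own sum, 7.5 kcal/mol, misses its barrier at ωB97M-V/def2-TZVP by 1.2 kcal/mol: within the allowance; with nothing added the two barriers lie 3.0 kcal/mol apart; this step is itself among the 285 steps counted.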